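What has to be known about `CC(=O)[CH:3]=[N+:2]=[N-:8].Clc1ccccc1C[C:7]#[CH:5]>>CC(=O)[C@@H:3]1[N:2]=[N:8][CH:5]=[C:7]1Cc1ccccc1Cl`? The forecaster thought of the acetyl group on C3 before anything else. It reasoned that this group would draw electron density out of the diazo unit and leave C3 a weaker nucleophile.

As drawn, from left to right, this step is a 1,3-dipolar cycloaddition of a diazo compound to an alkyne. Partner A is `CC(=O)[CH:3]=[N+:2]=[N-:8]`, which bears N2, C3 and N8, and partner B is `[CH:5]#[C:7]Cc1ccccc1Cl`, which bears C5 and C7. Two bonds must form, C3-C7 and N8-C5, and a ring of five atoms closes in the product. C3 carries the acetyl group, one hydrogen and N2. C7 carries the methylene arm to the chlorinated ring, while C5 carries one hydrogen.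

What would the other molecule contribute? The forecaster judged the alkyne of partner B unactivated, and it thought the arm on C7 too remote to conjugate with the triple bond. Joining C3 to C7 would set the acetyl-bearing carbon next to that arm, and that should make the approach harder. The forecaster reasoned that both effects would make this step demanding, and that the cost of bringing two molecules together would add to the barrier.

What about the lengths of the new bonds? The forecaster expected C3-C7 to be slightly shorter than N8-C5 at the transition state. It reasoned that the weakened C3 and the arm at C7 would pull the two distances close together. And the look of the whole? The forecaster pictured both new bonds still long and the alkyne only slightly bent. It concluded that the transition state would sit at a central position between reactants and product.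

Now to the calculation, and to the geometry before anything else. How close has C3 come to C7? The optimised structure has C3-C7 measuring 2.30 Å at the transition state. The forecast of 2.27 Å for C3-C7 was 0.03 Å too short, which counts as a hit. And how close has N8 come to C5? The same saddle point shows N8-C5 measuring 2.17 Å. The forecast of 2.33 Å for N8-C5 was 0.16 Å too long. The forecast that C3-C7 would be the shorter of the two new bonds does not hold.

A distance at the saddle point needs an end point beside it. Where do these two bonds finish? The path ends with C3-C7 measuring 1.50 Å at the product end of the path and N8-C5 measuring 1.42 Å.

Distances still leave a question open: how much of each bond exists at the saddle point? A measure is needed to answer it. By bond order is meant the Wiberg bond order in the IAO basis, by charge the IAO charge, at B3LYP-D3(BJ)/def2-SVP. The new contacts stand with C3-C7 with a bond order of 0.28 at the transition state and N8-C5 with a bond order of 0.32. What of the bonds that the partners bring with them? Here the calculation has C3-N2 with a bond order of 1.25, C7-C5 with a bond order of 2.52 and N2-N8 with a bond order of 2.27.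

Do the changes come in one sweep or in pieces? Along the path the bonds change in one stage, and along the path C3-C7 and N8-C5 change together. How far has each new bond come? C3-C7 has covered 28% of the way to its product bond order at the transition state, and N8-C5 has covered 29% of the way to its product bond order. The two forming bonds have made 28% of their change in bond order on average, with a synchronicity of 0.99 at the transition state. N8-C5 and C3-C7 are about equally far along at the transition state. That leaves the place of the saddle point on the way from reactants to ring. The blind forecast that the transition state would be central does not hold: the transition state is early.

Has charge moved between the two molecules by then? Partner A has given up 0.03 e of charge at the transition state, and partner B has taken up 0.03 e of charge at the transition state.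

Every shape so far has a price, and energies need a convention before they mean anything. Energies are given in free energy (low modes after Grimme, 1 atm) at ωB97M-V/def2-TZVP//B3LYP-D3(BJ)/def2-SVP in the gas phase and a barrier is counted from the separated molecules, unless something else is named. What does the reshaping of each molecule cost? It takes 21.6 kcal/mol of electronic energy to distort partner A into its transition-state shape at B3LYP-D3(BJ)/def2-SVP in the gas phase. The other molecule asks for 12.7 kcal/mol of electronic energy to distort partner B into its transition-state shape at B3LYP-D3(BJ)/def2-SVP in the gas phase. What acts between the two once they are reshaped? The calculation finds an electronic interaction energy of -21.3 kcal/mol between the two distorted partners at the transition state at B3LYP-D3(BJ)/def2-SVP in the gas phase. And where does the whole path end? The step as a whole carries a -31.4 kcal/mol reaction energy in free energy (low modes after Grimme, 1 atm) between the separate, relaxed molecules of the two sides at ωB97M-V/def2-TZVP//B3LYP-D3(BJ)/def2-SVP in the gas phase.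

Only the height of the climb is left to ask about. A first figure is a barrier that comes to 12.9 kcal/mol in electronic energy above the separated molecules at B3LYP-D3(BJ)/def2-SVP in the gas phase. The figure for the question at hand is a barrier that comes to 33.9 kcal/mol in free energy (low modes after Grimme, 1 atm) above the separated molecules at ωB97M-V/def2-TZVP//B3LYP-D3(BJ)/def2-SVP in the gas phase. The blind forecast of 28.0 kcal/mol for the barrier in free energy (low modes after Grimme, 1 atm) above the separated molecules at ωB97M-V/def2-TZVP//B3LYP-D3(BJ)/def2-SVP in the gas phase was 5.9 kcal/mol too low.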